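The ring of five reacting atoms at the saddle point of `[N-:5]=[N+:4]=[O:1].C1CC([C:9]2=[CH:7]CCCC2)C1>>C1CC([C@:9]23CCCC[C@H:7]2[O:1][N:4]=[N:5]3)C1` holds O1, N4, N5, C9 and C7. As drawn, from left to right, this step is a 1,3-dipolar cycloaddition of nitrous oxide to an alkene. Nitrous oxide, `[N-:5]=[N+:4]=[O:1]`, is drawn as a chain of three atoms, with O1 at one end, the positively charged N4 in the middle and the negatively charged N5 at the other end; double bonds join N4 to both neighbours. The alkene `[CH:7]1=[C:9](C2CCC2)CCCC1` is a cyclohexene whose double bond joins C7 and C9. C7 carries one hydrogen and a ring methylene; C9 carries a ring methylene and a cyclobutyl group. Two bonds form: O1-C7 joins the oxygen end of nitrous oxide to the hydrogen-bearing alkene carbon, and N5-C9 joins the terminal nitrogen to the substituted alkene carbon. O1-N4 drops to a single bond, and C7-C9 drops to a single bond. The product `C1CC([C@:9]23CCCC[C@H:7]2[O:1][N:4]=[N:5]3)C1` holds a new five-membered ring fused to the carbocycle at C7-C9, and it carries no formal charges; C9 now bears nitrogen and the cyclobutyl group, C7 oxygen and one hydrogen. B3LYP-D3(BJ)/def2-SVP, gas phase, for energies, geometries and harmonic frequencies alike; in this class two molecules meet at the saddle point, and both barriers count from the separated molecules. The energy that vibrations keep at absolute zero, the zero-point energy, differs between starting point and saddle point: that difference is added to the electronic barrier. A correction of +1.0 kcal/mol leads from this step's barrier of 23.7 kcal/mol in electronic energy to 24.7 kcal/mol with zero-point energy. Four in five corrections among 284 counted steps of this class fall between +0.7 kcal/mol and +1.2 kcal/mol; the median is +1.0 kcal/mol; the step told here lies inside that range. The class's lesson for a further step: electronic barrier plus 1.0 kcal/mol for the barrier with zero-point energy; a margin of 0.3 kcal/mol covered at least four in five counted steps. Here: 24.7 kcal/mol by the sum, 24.7 kcal/mol by the calculation: 0.0 kcal/mol apart, inside the margin.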